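What barrier does this step have in each of two kinds of calculation on one set of geometries, and where does it stand among the steps of its class?

A formyl group, on a carbon that bears two nitrogens, meets a terminal alkene whose inner carbon bears two methyl groups: `C[C:7](C)=[CH2:5].[H]/N=C(\N)[CH:8]=O>>[H]/N=C(\N)[C:8](=O)[CH2:5][CH:7](C)C`. What changes in this step is this: a carbon-carbon bond forms, a carbon-hydrogen bond forms, a carbon-hydrogen bond breaks and a carbon-carbon double bond becomes a single bond; the class of this step holds steps that start from two molecules, taken from a public data set and computed anew, that share one pattern of such changes with it. Of a structure only the changing bonds, and which of them have an atom in common, decide on membership; 10 non-hydrogen atoms is the largest member's size.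

The alkene `[CH2:5]=[C:7](C)C` has C7 doubly bonded to the methylene end C5, and C7 carries the two methyl groups. The aldehyde `[H]/N=C(\N)[CH:8]=O` has its reacting atom C8 in the formyl group: C8 bears the oxygen by a double bond, the hydrogen H8 and the carbon that holds both nitrogens. Of these nitrogens, one is an imine nitrogen with its hydrogen and the other belongs to an amino group. The hydrogen H8 passes from C8 to C7: C8-H8 breaks and C7-H8 forms. C5-C8 forms as well, joining the methylene end to the formyl carbon, and C7-C5 drops to a single bond. At the saddle point the reacting atoms C5, C7, H8 and C8 form a ring of four atoms. In the product `[H]/N=C(\N)[C:8](=O)[CH2:5][CH:7](C)C`, C8 is a ketone carbon bearing C5 in place of H8, and C7 bears the former H8 beside its two methyl groups.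

Both barriers are electronic energies in the gas phase, counted from the separated molecules, on geometries from B3LYP-D3(BJ)/def2-SVP. This step's barrier is 36.7 kcal/mol at B3LYP-D3(BJ)/def2-SVP and 39.4 kcal/mol at ωB97M-V/def2-TZVP: it moves by +2.7 kcal/mol. Of its class 86 steps are computed alike: for them that move has a median of +3.6 kcal/mol, and eight of ten lie between +1.1 kcal/mol and +5.8 kcal/mol: this step lies inside that span. What carries over to a next step computed alike is the barrier at B3LYP-D3(BJ)/def2-SVP plus the class's median, with an allowance of 2.5 kcal/mol, as an estimate of the barrier at ωB97M-V/def2-TZVP: it held in eight of ten or more of these steps. This step's own barriers, 36.7 kcal/mol at B3LYP-D3(BJ)/def2-SVP and 39.4 kcal/mol at ωB97M-V/def2-TZVP, differ by 2.7 kcal/mol; the sum with the median, 40.3 kcal/mol, is 0.9 kcal/mol off, within the allowance. This step is itself among the 86 steps counted.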